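The forecaster could see the structures, the bonds that change, the level and the medium. It could not see a single number of the calculation. I write the step down as it stood in front of it: `COc1ccc([C:5]2=[CH:8][C:1](=O)[C@@H:3]2Cl)cc1>>COc1ccc(/[C:5]([CH:8]=[C:1]=O)=[CH:3]/Cl)cc1`.

The step drawn here, read from left to right, is an electrocyclic ring opening of a cyclobutenone to a vinylketene.

I read the drawing first. The reactant holds a four-membered ring. Its ring atoms are C1, C3, C5 and C8. C1 carries the carbonyl oxygen. C3 carries the chlorine and one hydrogen. C5 carries the anisyl group and is double-bonded to C8. One bond breaks and none forms. C1-C3 breaks. C1-C8 rises to a double bond, and C1 ends up as the ketene carbon. C5-C3 rises to a double bond. C8-C5 drops to a single bond. I commit to those four changes and move on.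

Now I follow the forecaster's reasoning. The forecaster reasoned that the carbonyl oxygen on C1 would weaken the ring sigma bond. It reasoned that the carbonyl group would offer the breaking bond a low-lying acceptor. The forecaster argued that the chlorine on C3 would act as a lone-pair donor and lower the barrier further. The anisyl group on C5 should extend conjugation, and part of that gain should be felt at the transition state. The forecaster concluded that the barrier should sit well below that of a simple cyclobutene. The forecaster reasoned that the carbonyl group and the halogen would make the step earlier, so the breaking bond should stretch somewhat less than in an unsubstituted cyclobutene. The forecaster pictured a central transition state, roughly between the closed ring and the open vinylketene in bond length and in the rotation of the termini.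

Now I turn to the calculation. The bond to watch is the one that breaks. The closed ring has C1-C3 measuring 1.57 Å at the reactant end of the path. The saddle point shows C1-C3 measuring 2.17 Å at the transition state. The forecast of 2.08 Å for C1-C3 came out 0.09 Å too short, which counts as a hit.

I check what kind of point this is. The optimised structure has a single imaginary frequency of 554i cm-1. The path runs in one stage.

Next I need charges and bond orders. Charges are IAO charges and bond orders are Wiberg bond orders in the IAO basis, at B3LYP-D3(BJ)/def2-SVP. The two ends of the breaking bond carry 0.37 e on C1 at the reactant end of the path and -0.15 e on C3. Then come 0.42 e on C1 at the transition state and -0.26 e on C3.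

I go to the bonds themselves. The saddle point has C1-C3 with a bond order of 0.38. The ketene side shows C1-C8 with a bond order of 1.37. The vinyl side shows C5-C3 with a bond order of 1.29, and the old ring double bond shows C8-C5 with a bond order of 1.32. C1-C3 stands at 62% of its change in bond order. The blind forecast that the transition state would be central does not hold: this is a late transition state.

Energy remains. Barriers are counted from the minimum at the reactant end of the path; unless something else is named they are given in electronic energy, in the gas phase, at ωB97M-V/def2-TZVP//B3LYP-D3(BJ)/def2-SVP. The calculation arrives at a reaction energy in electronic energy between the minima at the two ends of the path at ωB97M-V/def2-TZVP//B3LYP-D3(BJ)/def2-SVP in the gas phase that comes to 2.4 kcal/mol. For the climb itself it gives a barrier in electronic energy above the minimum at the reactant end of the path at ωB97M-V/def2-TZVP//B3LYP-D3(BJ)/def2-SVP in the gas phase that comes to 34.6 kcal/mol. The blind forecast of 26.0 kcal/mol for the barrier in electronic energy above the minimum at the reactant end of the path at ωB97M-V/def2-TZVP//B3LYP-D3(BJ)/def2-SVP in the gas phase came out 8.6 kcal/mol too low.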